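`CC[N+:1](=[CH2:5])[O-:3].NC(=O)[CH:7]=[CH2:8]`

What does exchanging the ethyl group on N1 for a phenyl group do to the addition of a nitrone across the carbon-carbon double bond of `C=CC(N)=O`? The ethyl nitrone is `C=[N+]([O-])CC` and the phenyl nitrone is `C=[N+]([O-])c1ccccc1`. The step for the ethyl member, with its reacting atoms labelled, is `CC[N+:1](=[CH2:5])[O-:3].NC(=O)[CH:7]=[CH2:8]>>CC[N:1]1[CH2:5][CH2:8][C@@H:7](C(N)=O)[O:3]1`. Two bonds form, C5-C8 at the methylene end of the alkene and O3-C7 at the carbon that carries the amide group, while the double bonds C5-N1 and C8-C7 drop to single bonds. The product ring holds five atoms: N1, C5, C8, C7 and O3.

The group that varies stands on N1. N1 forms no new bond, yet it is joined directly to C5 and to O3, and each of these two atoms does form one. The change sits next to both bond-forming atoms of the nitrone, on the atom between them.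

Three things are open. How high is the barrier for each member? How long is each new bond at each transition state, and how far has each come? Where does each reaction end?

Unless something else is named, an energy here is an electronic energy at ωB97M-V/def2-TZVP on geometries from B3LYP-D3(BJ)/def2-SVP in the gas phase, and a barrier is counted from the separated molecules. The members are compared by their endo transition states, and the exo ones are left out. In the calculation, going from the ethyl member to the phenyl member lowers the barrier in electronic energy above the separated molecules at ωB97M-V/def2-TZVP//B3LYP-D3(BJ)/def2-SVP in the gas phase by 1.3 kcal/mol, from 6.8 kcal/mol to 5.5 kcal/mol.

Now the two transition states, bond by bond. The bond orders are of Wiberg's kind, in the IAO basis, at B3LYP-D3(BJ)/def2-SVP. The carbon neighbour of N1 comes up with C5-C8, the new carbon-carbon bond. At this bond, C5-C8 at the transition state of the phenyl member, 2.11 Å, is longer than that bond at the transition state of the ethyl member, 2.06 Å. Then comes the oxygen neighbour of N1 with O3-C7, the new carbon-oxygen bond. For this one, O3-C7 at the transition state of the phenyl member, 2.29 Å, is longer than that bond at the transition state of the ethyl member, 2.23 Å.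

Which of the two new bonds has come further in each structure? C5-C8 is further along than O3-C7 at the transition state of the ethyl member. Across the pair, the two members are about the same in the share of its change in bond order that C5-C8 has made and the share of its change in bond order that O3-C7 has made, all at the transition state. And where on the path do the saddle points stand? The transition state is early in both members.

The step ends in the ring with all five atoms joined by single bonds, N1 still carrying its ethyl or phenyl group. The reaction energy in electronic energy between the separate, relaxed molecules of the two sides at ωB97M-V/def2-TZVP//B3LYP-D3(BJ)/def2-SVP in the gas phase for the ethyl member, -37.3 kcal/mol, is higher than that for the phenyl member, -41.3 kcal/mol.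

How do the two barriers stand on the method that produced the geometries? The barrier in electronic energy above the separated molecules at B3LYP-D3(BJ)/def2-SVP in the gas phase for the ethyl member, -0.1 kcal/mol, is higher than that for the phenyl member, -1.6 kcal/mol.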